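Here is today's problem. Take the step `O=[C:4]=[N:7][C@:9]1(O)N[CH2:3]1>>O=[C:4]1[N:7]=[C:9](O)N[CH2:3]1`, in which one molecule gives one molecule. How high is the barrier, and which of the two bonds that form and break, C3-C9 or C3-C4, is further along at the transition state? The convention for the answer is this: what follows is electronic energy at B3LYP-D3/TZVP in the gas phase wherever nothing else is named, with each barrier counted from the reactant as the data set optimised it on its own. The energies are the RGD1 data set's own, at B3LYP-D3/TZVP; the set assigned the saddle point to this reaction with a trained classifier and reports no path followed from it at a DFT level; bond orders and charges are ours, at B3LYP-D3(BJ)/def2-SVP on the data set's geometries. The data set lists this step in the opposite direction: the side told here as the reactant is the one that it lists as the product, and the barrier told here is counted from the data set's own energies of the saddle point and of that side.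

Now the solution, and you begin with the drawing of the reactant `O=[C:4]=[N:7][C@:9]1(O)N[CH2:3]1`. What do you see? A ring of three atoms: C9, an unlabelled nitrogen that carries a hydrogen, and the methylene carbon C3. C9 also holds a hydroxyl group and N7. N7 is double-bonded to C4, and C4 is double-bonded to an oxygen outside the ring.

Put the product `O=[C:4]1[N:7]=[C:9](O)N[CH2:3]1` beside it. You now count a ring of five atoms: C4, N7, C9, the ring nitrogen and C3. What has to change between the two drawings? C3-C9 breaks. C3-C4 forms. C4-N7 drops to a single bond, and C9-N7 rises to a double bond. The methylene carbon keeps its bond to the ring nitrogen in both drawings and exchanges one carbon neighbour for another.

Which atoms make up the reacting ring at the saddle point? C3, C9, N7 and C4, so a ring of four atoms.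

That leaves you three open questions. How long are the two carbon-carbon contacts at the saddle point? How far has each changed there? How high does the saddle point stand?

On the distances, the calculation gives 1.90 Å for C3-C9 and 2.30 Å for C3-C4 at the transition state.

Before you ask about bond orders, you need to know what the words mean here: charges are IAO charges and bond orders are Wiberg bond orders in the IAO basis, at B3LYP-D3(BJ)/def2-SVP on the data set's geometries. For the breaking bond the calculation gives a C3-C9 bond order of 0.42 at the transition state, and for the forming one a C3-C4 bond order of 0.23. As shares of the whole change: C3-C9 stands at 57% of its change in bond order, and C3-C4 stands at 25% of its change in bond order. Where does that place the saddle point between the two sides? By the calculation, on average the two forming and breaking bonds stand at 41% of their change in bond order, and this is a central transition state.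

And how is the charge laid out on the three carbons at that point? The calculation finds C3 with a charge of -0.39 e at the transition state, C4 with a charge of 0.52 e and C9 with a charge of 0.51 e.

Now the energies. For the forward step the calculation gives a barrier of 41.3 kcal/mol in electronic energy at B3LYP-D3/TZVP in the gas phase (above the reactant as the data set optimised it on its own). What separates the two sides? The calculation gives a reaction energy in electronic energy at B3LYP-D3/TZVP in the gas phase (between the molecules of the two sides, each as the data set optimised it on its own) that comes to -28.8 kcal/mol. For the way back it gives a reverse barrier of 70.0 kcal/mol in electronic energy at B3LYP-D3/TZVP in the gas phase (above the product as the data set optimised it on its own).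

Answer: a barrier of 41.3 kcal/mol in electronic energy at B3LYP-D3/TZVP in the gas phase (above the reactant as the data set optimised it on its own); C3-C9 further along than C3-C4 at the transition state.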